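This case opens with a forecast made blind. The forecaster could see the structures, the bonds that change, the level, the medium and what was asked; it could see no number of the calculation. The reaction as drawn is `COc1ccccc1-c1cc2cc(/C=C/[C@:7](OCC(F)(F)F)([O-:9])[NH+:11]3CCCC3)cc(OC)c2o1.c1cc[nH:3][c:4](=[O:10])c1>>COc1ccccc1-c1cc2cc(/C=C/[C@:7](OCC(F)(F)F)([OH:9])[N:11]3CCCC3)cc(OC)c2o1.c1cc[n:3][c:4]([OH:10])c1`. OrbMol v2, a neural network potential, gave the structures and energies.

As drawn, the step is a proton relay through 2-pyridone that turns a zwitterionic tetrahedral adduct into the neutral one.

The drawing can be read as follows. In the substrate, C7 bears O9, N11, a trifluoroethoxy group and an alkenyl chain. N11 belongs to a five-membered ring and carries H11 and a formal positive charge, while O9 carries a formal negative charge. In the pyridone, a six-membered ring, N3 carries H3 and C4 carries O10. On the product side, O9 carries the former H3 and N11 is neutral, while O10 carries the former H11 and N3 has no hydrogen. O9-H3 and H11-O10 form; N11-H11 and N3-H3 break.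

The forecaster pictured the pyridone as a bridge between N11 and O9. The forecaster reasoned that separated charge across C7 would be very costly. It reasoned that neutralising that charge should release a lot of energy. The forecaster concluded that the barrier should depend on this driving force and on short contacts in the reactant. The forecaster expected the transfer of H3 to O9 to be the easy part. It reasoned that this transfer should increase the basicity of O10. The forecaster thought that O10 in the neutral pyridone would be a poor base, so H11 should stay bound to N11 at the saddle point. It expected a moderately stretched N11-H11 bond there, and it expected H11-O10 to be long.

Now the calculation. Here the level is OrbMol v2 in the gas phase, energies are told in electronic energy and a barrier is measured from the minimum at the reactant end of the path, save where something else is named; at that end the molecules lie together as one complex.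

How high is the barrier? The step carries a 2.9 kcal/mol barrier. Only one starting conformer was followed. The blind forecast of 3.0 kcal/mol for the barrier lies 0.1 kcal/mol over the calculated value and counts as a hit. Across the step, the calculation records a reaction energy that comes to -2.5 kcal/mol between the minima at the two ends of the path. At this level and between these minima, the step releases less energy than the forecaster expected from neutralising the charge. One correction fitted to DFT is in the numbers, the saddle point lowered by three tenths of a kcal/mol.

Next come the bonds to the two protons. Bond orders are Wiberg's, from GFN2-xTB. For H3, the transition state shows an N3-H3 bond order of 0.39 at the transition state and an O9-H3 bond order of 0.48. For H11, the same structure shows an N11-H11 bond order of 0.73 and an H11-O10 bond order of 0.17. Of the bonds at C7 and C4, the transition state has a C7-O9 bond order of 1.15, a C7-N11 bond order of 0.80 and an O10-C4 bond order of 1.39.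

The distances to H3 are the next question. The reactant has N3-H3 measuring 1.06 Å at the reactant end of the path, and the transition state has N3-H3 measuring 1.32 Å at the transition state. For the other bond to H3, the transition state has O9-H3 measuring 1.17 Å, and the product has O9-H3 measuring 0.99 Å at the product end of the path.

The distances to H11 remain. The reactant has N11-H11 measuring 1.04 Å at the reactant end of the path. The transition state has N11-H11 measuring 1.08 Å at the transition state; the forecast of 1.13 Å for N11-H11 is 0.05 Å longer than the calculated value and counts as a hit. The product has H11-O10 measuring 1.01 Å at the product end of the path. The transition state has H11-O10 measuring 1.53 Å at the transition state. On this bond, the forecast of 1.48 Å for H11-O10 is 0.05 Å shorter than the calculated value and counts as a hit. The potential copies ωB97M-V/def2-TZVPD.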